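Which bonds are made and lost in the step `F[C:3]F.C[Si](C)(C)[C:1]1=[CH:6]CCC1>>C[Si](C)(C)[C@:1]12CCC[C@H:6]1[C:3]2(F)F`, and what does each side contain?

C3 carries two fluorine atoms, C1 carries a trimethylsilyl group, and C6, its partner in the double bond, carries one hydrogen atom. As drawn, from left to right, this step is an addition of a singlet carbene to an alkene (cyclopropanation).

The left side holds two molecules. One is difluorocarbene, a neutral species in which C3 has two bonds. The other is a trimethylsilyl-substituted cyclopentene, whose ring has five members. Its one double bond is C1-C6. The right side holds a single molecule, a bicyclic silane in which a three-membered ring is fused to a five-membered ring, the two rings sharing one bond.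

Two bonds form, C3-C1 and C3-C6, and the drawing shows no bond breaking outright. Both new bonds start from the same atom, C3, and end at the two atoms of the former double bond. C1-C6 drops to a single bond, and it is the bond shared by the two rings of the product. C3 now has four bonds, and C1 and C6 each carry four single bonds. The two new bonds join the two molecules of the left side into one. Both C1 and C6 are drawn with a defined configuration on the product side.

Both reaction energies are taken between the separate, relaxed molecules of the two sides, the reactant side's energy being taken off the product side's; the level is B3LYP-D3(BJ)/def2-SVP in the gas phase, for geometries and harmonic frequencies too; throughout this class two molecules become one; 298.15 K, every species an ideal gas at 1 atm. This step has an electronic reaction energy of -58.0 kcal/mol; in free energy it stands at -40.3 kcal/mol: a correction of +17.7 kcal/mol. +14.5 kcal/mol is the entropy term by itself: two freely moving molecules have become one, which trades translation and rotation for vibration; zero-point energy and thermal enthalpy make up the other +3.2 kcal/mol of the correction. Whatever the class, over 22,021 computed steps in which two molecules become one, the largest with 28 non-hydrogen atoms, the corrections centre on a median of +18.1 kcal/mol, with four in five between +16.1 kcal/mol and +19.7 kcal/mol; for a step whose class is not counted, that gives: electronic reaction energy plus 18.1 kcal/mol, margin 2.0 kcal/mol. That count is mostly of cycloadditions, though, and a whole class of any kind can lie outside its margin, often at about 15 kcal/mol. Narrowed to this class (134 counted steps) the median correction is +16.7 kcal/mol and four in five fall between +16.1 kcal/mol and +17.2 kcal/mol; this step's own correction lies over that range. The class's rule gives a further step's reaction energy in free energy as its electronic reaction energy plus 16.7 kcal/mol, give or take 0.6 kcal/mol (how far that range reaches from its median); the two margins come from how far the corrections scatter; the error of the level itself is in neither. On this step, by the count of molecules alone, -58.0 kcal/mol plus 18.1 kcal/mol gives -39.9 kcal/mol, 0.4 kcal/mol from the computed -40.3 kcal/mol: inside the count's margin of 2.0 kcal/mol. Worked with the class's median, -58.0 kcal/mol plus 16.7 kcal/mol comes to -41.3 kcal/mol, 1.0 kcal/mol from the computed -40.3 kcal/mol, outside the class's margin of 0.6 kcal/mol; on this step the rule by the count of molecules is the closer of the two.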